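The diene `Cl[C:1]1=[CH:7]C[CH:4]=[CH:9]1` is a five-membered ring. Its conjugated carbons run C7, C1, C9, C4, and a methylene group links C7 to C4. Chlorine sits on C1, an inner carbon of this chain and the direct neighbour of the terminus C7; the other terminus, C4, has the unsubstituted C9 beside it. The alkene `N#C[CH:8]=[CH2:6]` bears the cyano group on C8, and C6 is its methylene end. In each of the four paths two bonds form between the termini of the diene and the two alkene carbons. C1-C9 rises to a double bond, while C7-C1 and C9-C4 drop to single bonds, as does the bond between C6 and C8. The reacting atoms form a ring of six atoms at each transition state. The fork lies in the pairing. In the two para paths the new bonds are C7-C6 and C4-C8, as in `Cl[C:1]1=[CH:7]C[CH:4]=[CH:9]1.N#C[CH:8]=[CH2:6]>>N#C[C@@H:8]1[C@H:4]2C[C@H:7]([C:1](Cl)=[CH:9]2)[CH2:6]1`. In the two meta paths the new bonds are C7-C8 and C4-C6. Each pairing comes in an endo and an exo form, which gives four bicyclic products that differ in the position and the configuration of the cyano-bearing carbon.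

From the structures the forecaster reasoned that the cyano group would draw electron density out of the alkene and leave C6 as its poorer carbon. It reasoned that chlorine would put the larger frontier density of the diene at C4, which is probably mistaken, since chlorine on C1 is a weak pi donor and should put it at C7. On the forecaster's premise, the pairing of C4 with C6 should be the better match, so both meta paths were expected to come before both para paths. The forecaster argued that the endo arrangement would let the cyano group overlap with the developing pi system, and that this advantage would be present in both pairings. The barriers were therefore expected to go up in the order endo meta, exo meta, endo para, exo para.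

For the energies, the level is ωB97M-V/def2-TZVP//B3LYP-D3(BJ)/def2-SVP in the gas phase and the energies are given in electronic energy, unless something else is named; a barrier is counted from the separated molecules. On the order of the four barriers, the blind forecast that the barriers would rise in the order the endo meta path, the exo meta path, the endo para path and the exo para path does not hold: in rising order of the barrier in electronic energy above the separated molecules at ωB97M-V/def2-TZVP//B3LYP-D3(BJ)/def2-SVP in the gas phase: the exo para path, 13.4 kcal/mol, and the endo para path, 13.9 kcal/mol, and the exo meta path, 14.2 kcal/mol, about the same; the endo meta path, 15.7 kcal/mol. Across the series the calculation gives a range of 2.3 kcal/mol between the lowest and the highest value of the barrier in electronic energy above the separated molecules at ωB97M-V/def2-TZVP//B3LYP-D3(BJ)/def2-SVP in the gas phase in the series. For the two para paths, the barrier in electronic energy above the separated molecules at ωB97M-V/def2-TZVP//B3LYP-D3(BJ)/def2-SVP in the gas phase of the exo para path and that of the endo para path lie 0.5 kcal/mol apart, which counts as about the same, and the exo para path and the endo para path lie too close to name a winner.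

The geometries of the saddle points come next. Among the para paths, C7-C6 at the transition state of the endo para path, 2.06 Å, is shorter than C4-C8, 2.45 Å, and C7-C6 at the transition state of the exo para path, 2.06 Å, is shorter than C4-C8, 2.45 Å. In the meta pairing, C4-C6 at the transition state of the exo meta path, 2.12 Å, is shorter than C7-C8, 2.34 Å, and C4-C6 at the transition state of the endo meta path, 2.11 Å, is shorter than C7-C8, 2.36 Å. For the progress of the bonds, the charges are IAO charges and the bond orders are of Wiberg's kind, in the IAO basis, at B3LYP-D3(BJ)/def2-SVP. By these bond orders, C7-C6 is further along than C4-C8 at the transition state of the endo para path, and at the transition state of the exo para path, C7-C6 is further along than C4-C8. As to the position along the path, the transition state is early in all four paths.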